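What barrier does the step `CCC(=O)[C:9]1=[CH:2][C@@:5](C)([C:7](C)=O)[CH:8]=[CH:4]1>>CCC(=O)[C:9]1=[CH:4][CH:8]=[C:5](C)[C@@H:2]1[C:7](C)=O` have, and how far does that number differ from one level of theory to another?

C7-C2 has to form and C7-C5 has to break. The ring has five carbons as drawn, C2, C5, C8, C4 and C9. In the reactant, C5 is a ring carbon bearing a methyl group and the acetyl group, whose carbonyl carbon is C7, while C9 bears the propanoyl group. In the product, the acetyl group stands on C2, the ring neighbour of C5, and the methyl group remains on C5. The drawn double bonds of the ring change places with this. C2-C9 drops to a single bond, and C4-C8 drops to a single bond. C5-C8 rises to a double bond, and C9-C4 rises to a double bond.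

As drawn, from left to right, this step is a [1,5]-sigmatropic shift of an acyl group around a cyclopentadiene ring.

The saddle point and the minima on both sides were optimised at B3LYP-D3(BJ)/def2-SVP, and every other level here is a single point on those geometries. How high is the barrier at the level of the geometries? What does each single point do to that number? And what becomes of the reaction energy? Energies are given in electronic energy at B3LYP-D3(BJ)/def2-SVP in the gas phase and a barrier is counted from the reactant at its lowest located minimum, unless something else is named.

Take the shifts in turn, beginning with the level whose name shares its functional stem with the level of the geometries. Here, in electronic energy in the gas phase, the change from B3LYP-D3(BJ)/def2-SVP to B3LYP/6-31G(d)//B3LYP-D3(BJ)/def2-SVP moves the barrier, counted from the reactant at its lowest located minimum, by 0.1 kcal/mol: the two values count as about the same (this shift includes the effect of dropping the dispersion correction). The next single point carries another functional and another basis set: in electronic energy in the gas phase, the change from B3LYP-D3(BJ)/def2-SVP to M06-2X/6-311+G(d,p)//B3LYP-D3(BJ)/def2-SVP moves the barrier, counted from the reactant at its lowest located minimum, by 0.7 kcal/mol: the two values count as about the same. The last one keeps the basis set of the geometries and changes the functional: in electronic energy in the gas phase, the change from B3LYP-D3(BJ)/def2-SVP to ωB97X-D/def2-SVP//B3LYP-D3(BJ)/def2-SVP raises the barrier, counted from the reactant at its lowest located minimum, by 2.4 kcal/mol.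

Now the barriers themselves, in the same order. For the passage of C7 from C5 to C2, the starting point is a 17.5 kcal/mol barrier in electronic energy above the reactant at its lowest located minimum at B3LYP-D3(BJ)/def2-SVP in the gas phase. The first single point gives a 17.6 kcal/mol barrier in electronic energy above the reactant at its lowest located minimum at B3LYP/6-31G(d)//B3LYP-D3(BJ)/def2-SVP in the gas phase. Next comes an 18.2 kcal/mol barrier in electronic energy above the reactant at its lowest located minimum at M06-2X/6-311+G(d,p)//B3LYP-D3(BJ)/def2-SVP in the gas phase. The last single point gives a 19.9 kcal/mol barrier in electronic energy above the reactant at its lowest located minimum at ωB97X-D/def2-SVP//B3LYP-D3(BJ)/def2-SVP in the gas phase.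

The overall step from `CCC(=O)C1=C[C@@](C)(C(C)=O)C=C1` to `CCC(=O)C1=CC=C(C)[C@@H]1C(C)=O` remains to be told. The optimised minima give a -7.2 kcal/mol reaction energy in electronic energy between the reactant and the product, each at its lowest located minimum at B3LYP-D3(BJ)/def2-SVP in the gas phase. The first single point gives a -7.1 kcal/mol reaction energy in electronic energy between the reactant and the product, each at its lowest located minimum at B3LYP/6-31G(d)//B3LYP-D3(BJ)/def2-SVP in the gas phase. Next comes a -5.6 kcal/mol reaction energy in electronic energy between the reactant and the product, each at its lowest located minimum at M06-2X/6-311+G(d,p)//B3LYP-D3(BJ)/def2-SVP in the gas phase. The last single point gives a -6.2 kcal/mol reaction energy in electronic energy between the reactant and the product, each at its lowest located minimum at ωB97X-D/def2-SVP//B3LYP-D3(BJ)/def2-SVP in the gas phase.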